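`C[C:9]1=[C:2](c2ccccc2F)[CH2:6][S:5](=O)(=O)[CH2:4]1`

What has to happen to the bonds C6-S5, C4-S5, C6-C2, C9-C4 and C2-C9 in `C[C:9]1=[C:2](c2ccccc2F)[CH2:6][S:5](=O)(=O)[CH2:4]1>>C[C:9]([C:2](c1ccccc1F)=[CH2:6])=[CH2:4].O=[S:5]=O`? As drawn, from left to right, this step is a cheletropic loss of sulfur dioxide from a 3-sulfolene to a diene.

What goes in? The reactant `C[C:9]1=[C:2](c2ccccc2F)[CH2:6][S:5](=O)(=O)[CH2:4]1` is a five-membered ring of one sulfur and four carbons, running S5, C4, C9, C2, C6 and back to S5. The double bond of this ring joins C9 and C2. C4 and C6 are methylene carbons: C4 links S5 to C9, and C6 links S5 to C2. S5 bears two doubly bonded oxygens and no other group.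

What sits at the reacting atoms? C9 carries a methyl group. C2 carries a phenyl ring with a fluorine on the ring carbon next to the point of attachment. C4 and C6 carry two hydrogens each.

Which bonds break? C6-S5 breaks and C4-S5 breaks, in the same step. These are the two links between the sulfur and the carbon skeleton. No pair of atoms unbonded in the reactant is bonded in the products.

What becomes of the carbon skeleton? C6-C2 rises to a double bond, C9-C4 rises to a double bond, and C2-C9 drops to a single bond.

What is new in the products? The five-membered ring is gone. The diene `[CH2:4]=[C:9](C)[C:2](=[CH2:6])c1ccccc1F` is an open chain with a double bond at each end, and C4 and C6 are now terminal methylene carbons. Sulfur dioxide `O=[S:5]=O` is S5 with its two oxygens and no bond to carbon.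

Electronic energies in the gas phase, barriers from the reactant at its lowest located minimum; both levels on geometries from B3LYP-D3(BJ)/def2-SVP. 21.3 kcal/mol at B3LYP/def2-SVP, 20.3 kcal/mol at B3LYP-D3(BJ)/def2-SVP: this step's barrier moves by -1.0 kcal/mol between the two. In its class, 477 steps computed alike, the same change comes to 0.0 kcal/mol in the median and to between -1.0 kcal/mol and +1.1 kcal/mol in eight of ten: this step lies at the lower edge of that span. Between B3LYP/def2-SVP and B3LYP-D3(BJ)/def2-SVP the class's median move is small, 0.0 kcal/mol: on a next step of this class computed alike it is the allowance that counts: 1.1 kcal/mol around the barrier at B3LYP/def2-SVP with the median added, as in eight of ten or more of these steps. Tried on this step: 21.3 kcal/mol expected, 20.3 kcal/mol found at B3LYP-D3(BJ)/def2-SVP: off by 1.0 kcal/mol, inside the allowance. With the geometries unchanged, a better level, ωB97M-V/def2-TZVP, gives this step a barrier of 35.2 kcal/mol.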